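Which bonds have to be made and broken between the labelled atoms of this reaction: `COC(=O)[C:4]1=[CH:1][C@@H:6]2[C@@H](CC#N)C[C@H:2]1[O:8][C:7]2=O>>COC(=O)[C:4]1=[CH:2]C[C@H](CC#N)[CH:6]=[CH:1]1.O=[C:7]=[O:8]`? As drawn, from left to right, this step is a retro-Diels-Alder loss of carbon dioxide from the bicyclic adduct of a 2-pyrone and an alkene. Two bonds break, C6-C7 and C2-O8.

What do you have on the left? One molecule, in which three bridges, each of two atoms, link the bridgehead carbons C2 and C6. The first bridge is C4 and C1, joined by a double bond. The second is O8 and C7, the ester link of a lactone, with O8 on C2 and C7 on C6. The third is a pair of unlabelled carbons: a methylene on C2 and a ring carbon on C6, and that ring carbon bears a methylene capped by the cyano group.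

What sits at the reacting atoms? C2 and C6 carry one hydrogen each, C1 carries one hydrogen, C4 carries the methyl ester group, and C7 carries a carbonyl oxygen.

And on the right? You have two molecules. One is carbon dioxide, built from C7, O8 and that carbonyl oxygen. The other is a six-membered carbocycle with two ring double bonds, joined to each other through a single bond.

Is any bond made between atoms that stood apart? No, you find none. C6-C1 rises to a double bond. C4-C2 rises to a double bond. O8-C7 rises to a double bond, in the carbon dioxide. C1-C4 drops to a single bond.

Electronic energies in the gas phase are used throughout; the two levels differ in how the energy is computed, not in the structures: the geometries are those of B3LYP-D3(BJ)/def2-SVP; by reaction energy is meant the difference between the separate, relaxed molecules of the two sides. The reaction energy of this step is -4.0 kcal/mol at B3LYP-D3(BJ)/def2-SVP, -10.3 kcal/mol at B3LYP-D3(BJ)/def2-TZVP; that is a shift of -6.3 kcal/mol. Among the 384 steps counted for this class, the shift has its median at -6.7 kcal/mol; -7.5 kcal/mol to -6.2 kcal/mol holds eight of ten; this step is among those counted and lies inside that span. For a further step of this class, its reaction energy at B3LYP-D3(BJ)/def2-SVP less 6.7 kcal/mol stands for the one at B3LYP-D3(BJ)/def2-TZVP; 0.8 kcal/mol is the margin (how far that span reaches from its median); the margin tells how well the one level can stand in for the other in this class, not how accurate either is. This step by the rule: -4.0 kcal/mol less 6.7 kcal/mol comes to -10.7 kcal/mol, against -10.3 kcal/mol at B3LYP-D3(BJ)/def2-TZVP; the two values lie 0.4 kcal/mol apart, inside the margin.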